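Start with what sits on the reacting atoms. In `O=[C:1]=[CH:9]Br`, C1 carries a doubly bonded oxygen and is doubly bonded to C9, and C9 bears a bromine and a hydrogen. In `COCC[CH:5]=[O:2]`, C5 is the aldehyde carbon: it bears a hydrogen, is doubly bonded to O2, and carries a two-carbon chain that ends in a methoxy group.

The step drawn here, read from left to right, is a [2+2] cycloaddition of a ketene with a carbonyl compound to a beta-lactone. In `COCC[C@H:5]1[O:2][C:1](=O)[C@H:9]1Br` there is a four-membered ring made of C5, C9, C1 and O2, with the bromine on C9 and the chain on C5. What must change can be read from the drawings. The new bonds are C9-C5 and C1-O2, while C9-C1 drops to a single bond and C5-O2 drops to a single bond.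

A sceptic asks next where the structures behind any energy come from. The saddle point and the minima on both sides were optimised at B3LYP-D3(BJ)/def2-SVP in the gas phase, and every other level here is a single point on those geometries. Two things remain open. How high is the barrier at each level? And what separates each of those numbers from the one at the level of the geometries?

An energy needs its convention stated. The level is B3LYP-D3(BJ)/def2-SVP in the gas phase and the energies are given in electronic energy, unless something else is named; a barrier is counted from the separated molecules.

For the level of the geometries, the calculation gives a 20.7 kcal/mol barrier in electronic energy above the separated molecules at B3LYP-D3(BJ)/def2-SVP in the gas phase. The first single point yields a 27.3 kcal/mol barrier in electronic energy above the separated molecules at B3LYP/def2-SVP//B3LYP-D3(BJ)/def2-SVP in the gas phase. The second comes out at a 23.7 kcal/mol barrier in electronic energy above the separated molecules at M06-2X/6-31G(d)//B3LYP-D3(BJ)/def2-SVP in the gas phase.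

What about the two ends of the step, with the ring product on the right? The optimised molecules have a reaction energy of -37.3 kcal/mol in electronic energy between the separate, relaxed molecules of the two sides at B3LYP-D3(BJ)/def2-SVP in the gas phase. The first single point brings a reaction energy of -31.7 kcal/mol in electronic energy between the separate, relaxed molecules of the two sides at B3LYP/def2-SVP//B3LYP-D3(BJ)/def2-SVP in the gas phase. The second brings a reaction energy of -42.3 kcal/mol in electronic energy between the separate, relaxed molecules of the two sides at M06-2X/6-31G(d)//B3LYP-D3(BJ)/def2-SVP in the gas phase.

That leaves the gaps in the barrier, counted against the level of the geometries. What is the gap for the first single point? In electronic energy in the gas phase, the change from B3LYP-D3(BJ)/def2-SVP to B3LYP/def2-SVP//B3LYP-D3(BJ)/def2-SVP raises the barrier, counted from the separated molecules, by 6.6 kcal/mol. And for the second? In electronic energy in the gas phase, the change from B3LYP-D3(BJ)/def2-SVP to M06-2X/6-31G(d)//B3LYP-D3(BJ)/def2-SVP raises the barrier, counted from the separated molecules, by 3.0 kcal/mol.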